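`C/[CH:3]=[CH:8]/CO.Fc1c(F)c(F)c([C:2](=[O:5])[O:4][OH:6])c(F)c1F>>C[C@H:3]1[C@H:8](CO)[O:6]1.Fc1c(F)c(F)c([C:2]([OH:5])=[O:4])c(F)c1F`

`C/[CH:3]=[CH:8]/CO.Clc1ccc([C:2](=[O:5])[O:4][OH:6])cc1>>C[C@@H:3]1[C@@H:8](CO)[O:6]1.Clc1ccc([C:2]([OH:5])=[O:4])cc1`

Each of the two reactions drawn here, read from left to right, is an epoxidation of an alkene by a peracid (the Prilezhaev reaction).

The pentafluorophenyl member and the 4-chlorophenyl member share the same alkene, a four-carbon alcohol with a trans double bond between C3 and C8; C3 carries a methyl group and C8 a hydroxymethyl group. They also share the working end of the peracid: C2 is double-bonded to O5 and single-bonded to O4, O4 is joined to O6, and O6 carries H6. In both reactions O6 passes to the alkene: C3-O6 and C8-O6 form, O6-O4 breaks, and C3-C8 drops to a single bond. O6-H6 breaks as well, and H6 ends up on O5, where H6-O5 forms. C2-O5 drops to a single bond, and O4-C2 rises to a double bond.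

The one group that is changed is the aromatic ring on C2. In the pentafluorophenyl member that ring has a fluorine on each of its five free carbons; in the 4-chlorophenyl member it has one chlorine, on the carbon opposite C2, and four ring hydrogens. The group sits on C2, which keeps all its neighbours; O4 and O5, next to C2, are the atoms that lose and gain a bond.

Each reaction gives an epoxide, a three-membered ring of two carbons and one oxygen that keeps the methyl and hydroxymethyl groups, along with the carboxylic acid of its aromatic ring. The two epoxides are drawn as mirror images.

At 1.0 kcal/mol or less a gap counts as too close to call; each structure is the one optimised at B3LYP-D3(BJ)/def2-SVP, whatever the level of its energy; both members' barriers are counted from the separated molecules; the kind of energy and the medium stay the same throughout: electronic energy, in the gas phase.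

At M06-2X/def2-TZVP the barrier is 17.7 kcal/mol for the pentafluorophenyl member and 21.9 kcal/mol for the 4-chlorophenyl member; between the two lies a gap of 4.2 kcal/mol, the pentafluorophenyl member being the lower.

The barriers at ωB97M-V/def2-TZVP are 14.0 kcal/mol for the pentafluorophenyl member and 17.7 kcal/mol for the 4-chlorophenyl member; between the two lies a gap of 3.7 kcal/mol, the pentafluorophenyl member being the lower.

Going from M06-2X/def2-TZVP to ωB97M-V/def2-TZVP, the barrier of the pentafluorophenyl member moves by -3.7 kcal/mol, that of the 4-chlorophenyl member by -4.2 kcal/mol; taken as the 4-chlorophenyl member's barrier less the pentafluorophenyl member's, the gap is +4.2 kcal/mol at M06-2X/def2-TZVP and +3.7 kcal/mol at ωB97M-V/def2-TZVP, a move of 0.5 kcal/mol.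

Taking the counted pairs of the class together, 570 pairs of 412 reactions, the sizes of the moves have these medians: 4.1 kcal/mol for a barrier, 0.2 kcal/mol for a gap; for eight of ten gaps the move is 0.5 kcal/mol or less; the order that is called at M06-2X/def2-TZVP, in 443 pairs, stands at ωB97M-V/def2-TZVP in 422, is turned round in none and is too close to call in 21; the count takes in this pair too.

As for a further pair of this class, what the gap is at M06-2X/def2-TZVP serves as the estimate at ωB97M-V/def2-TZVP, and eight of ten stay within 0.5 kcal/mol of that; a single barrier is another matter: its median move, 4.1 kcal/mol, is at least twice the gap's, 0.2 kcal/mol; how true either level is lies outside these numbers.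

Here the gap moves by 0.5 kcal/mol, which is within the allowance of 0.5 kcal/mol; the pair's order holds: the pentafluorophenyl member has the lower barrier at M06-2X/def2-TZVP and at ωB97M-V/def2-TZVP.

How often such an estimate holds was counted on some computed cases of the class; for further cases it may hold less often.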